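Here is the problem as it is set. We take the step `C[CH2:5]C(N)C[N:3]=[CH2:8].[H][H]>>C[CH2:5]C(N)C[NH:3][CH3:8]`, in which the imine `C=NCC(N)CC` and the dihydrogen molecule `[H][H]` give the single product `CCC(N)CNC`. How high is the barrier, and where between the two sides does the transition state stand? What follows is electronic energy at B3LYP-D3/TZVP in the gas phase wherever nothing else is named, with each barrier counted from the separate reactants, each as the data set optimised it on its own. Bond orders and charges are ours, at B3LYP-D3(BJ)/def2-SVP on the geometries of the RGD1 data set; the energies are that set's own, at B3LYP-D3/TZVP; the set assigned the saddle point to this reaction with a trained classifier, and it reports no path followed from it at a DFT level.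

We begin with the drawn structures. Three bonds are made: C5-Ha forms, C8-Hb forms and N3-H5 forms. Two bonds are given up: Ha-Hb breaks and C5-H5 breaks. The imine double bond C8-N3 drops to a single bond. The methylene carbon C5 hands one hydrogen to nitrogen and takes another from dihydrogen, so it is a methylene group on both sides. The reacting atoms Hb, Ha, C5, H5, N3 and C8 close a ring of six atoms at the transition state.

What would one say from the structures alone? The forecaster reasoned that C5 is an ordinary saturated carbon with nothing on it to steady a partial charge, so that giving up its bond to H5 should be costly. It thought dihydrogen a poor partner, with a strong and nonpolar bond that would have to be stretched inside an awkward ring. The forecaster concluded that the barrier should be very high. It expected C5-H5 to be only partly elongated at the saddle point. It also expected C8-Hb to be long there, because it pictured delivery of hydrogen to the imine carbon as the slower half of the event.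

We turn to the height of the barrier. The calculation gives a barrier of 71.4 kcal/mol in electronic energy at B3LYP-D3/TZVP in the gas phase (above the separate reactants, each as the data set optimised it on its own). On that number: the blind forecast of 58.0 kcal/mol for the barrier in electronic energy at B3LYP-D3/TZVP in the gas phase (above the separate reactants, each as the data set optimised it on its own) came out 13.4 kcal/mol too low. For the balance between the two sides the calculation gives a reaction energy of -30.2 kcal/mol in electronic energy at B3LYP-D3/TZVP in the gas phase (between the molecules of the two sides, each as the data set optimised it on its own). The way back has a reverse barrier of 101.6 kcal/mol in electronic energy at B3LYP-D3/TZVP in the gas phase (above the product as the data set optimised it on its own).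

Next we ask what the ring looks like at the saddle point. The calculation places C5-Ha at 1.81 Å and C8-Hb at 2.03 Å and N3-H5 at 1.08 Å and Ha-Hb at 0.86 Å and C5-H5 at 1.76 Å at the transition state. On the bond from C5 to its departing hydrogen: the forecast of 1.40 Å for C5-H5 came out 0.36 Å too short. On the bond to the imine carbon: the forecast of 1.55 Å for C8-Hb came out 0.48 Å too short.

How far has each bond come? For that we need bond orders, and the bond orders are of Wiberg's kind, in the IAO basis and the charges are IAO charges, at B3LYP-D3(BJ)/def2-SVP on the data set's geometries. For the hydrogen that goes from carbon to nitrogen, the calculation finds that C5-H5 has made 83% of its change in bond order at the transition state, and N3-H5 has made 78% of its change in bond order. On that pair: at the transition state, C5-H5 and N3-H5 are about equally far along. For the dihydrogen side it finds that Ha-Hb has made 29% of its change in bond order at the transition state, and C5-Ha has made 25% of its change in bond order. For the bond at the imine carbon, C8-Hb has made 18% of its change in bond order. Setting the two sides of the ring against each other: at the transition state, C5-H5 is further along than Ha-Hb, and at the transition state, N3-H5 is further along than C8-Hb. The imine bond itself appears as C8-N3 with a bond order of 1.48 at the transition state. The charges at the transferred hydrogen and its old carbon are 0.25 e on H5 and -0.30 e on C5.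

That leaves the position of the saddle point between the two sides. Over the whole ring, on average the several forming and breaking bonds stand at 46% of their change in bond order.

Answer: a barrier of 71.4 kcal/mol in electronic energy at B3LYP-D3/TZVP in the gas phase (above the separate reactants, each as the data set optimised it on its own); a central transition state.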